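How far have the changing bonds of this step come at its saddle point, and where does that stand among steps of the same class? The answer begins at the reactant end of the path, before any bond has started to change. As drawn, the whole step is `C1CC([C:2]2=[CH:1][C:7](=[O:5])[C:8](=[O:4])[O:6]2)C1>>C1CC([C:2]([CH:1]=[C:7]=[O:5])=[O:6])C1.[C-:8]#[O+:4]`. The step drawn here, read from left to right, is a loss of carbon monoxide from a furan-2,3-dione to an alpha-oxoketene.

The reactant, `C1CC([C:2]2=[CH:1][C:7](=[O:5])[C:8](=[O:4])[O:6]2)C1`, is built on one five-membered ring of the atoms C2, C1, C7, C8 and O6. Within that ring, C2 and C1 are joined by a double bond, C7 and C8 are neighbouring carbonyl carbons carrying O5 and O4, and O6 is the ring oxygen, bonded to C2 and to C8. C2 carries the one substituent on the ring, a cyclobutyl group, attached by a single bond. C1 carries one hydrogen and stands between C2 and C7. C7 and C8 carry only their carbonyl oxygens, and O6 has its two ring bonds and nothing else. The bonds of the cyclobutyl group stay as drawn, and its four-membered ring appears unchanged on the product side.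

Two bonds break, and both are bonds of C8: O6-C8 and C8-C7. The drawn structures mark no bond as forming. C8 departs with O4 as carbon monoxide, `[C-:8]#[O+:4]`, and the C8-O4 double bond of the reactant appears as the triple bond drawn for that molecule. What remains is the open chain `[O:5]=[C:7]=[CH:1][C:2](=[O:6])C1CCC1`. In it, the O6-C2 bond rises to a double bond, so O6 becomes the carbonyl oxygen on C2. The C1-C2 bond drops to a single bond. The C7-C1 bond rises to a double bond, so C7 stands doubly bonded to both C1 and O5. The O5-C7 bond is drawn double on both sides of the arrow. On the product side the cyclobutyl group is attached to a carbonyl carbon, C2, and C1, with its hydrogen, lies between that carbon and C7.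

Energies are electronic, at B3LYP-D3(BJ)/def2-SVP in the gas phase, counted from the minimum at the reactant end of the path; how far a bond has come means the share made of its change in Wiberg bond order between the path's two ends. The barrier comes to 28.3 kcal/mol, the reaction energy to +18.7 kcal/mol. The saddle point has O6-C8 at 2.06 Å (bond order 0.26) and C8-C7 at 2.07 Å (bond order 0.37). 66%: so far, on the mean, the two breaking bonds have come at the saddle point; over 158 steps of the class, computed alike, the median is 69%, and the middle eight tenths run from 65% to 74%: this step lies at the lower edge of that span. Cut in two at their median reaction energy, +18.8 kcal/mol, these steps part so: the less uphill half has its saddle points at a median of 67%, the other half at 72%: in this class the bonds have come less far at the saddle points of the less uphill steps; this step is of the less uphill half. Three classes computed alike, in the order of their median reaction energies, each with that median and with the median of how far the bonds have come at its saddle points: a 1,3-dipolar cycloaddition of a nitrile ylide to an alkene, 166 steps: -61.9 kcal/mol, 23%; a hetero-Diels-Alder reaction of a heterodiene with an alkene, 165 steps: -29.0 kcal/mol, 35%; this step's class, 158 steps: +18.8 kcal/mol, 69%. In 78 of every 100 steps of this step's class the bond that stands in O6-C8's place is further along at the saddle point than the one in C8-C7's, in 0 the other way round; in 22 the two are level or no call can be made; in this step O6-C8 is the further along. At the more reliable ωB97M-V/def2-TZVP the median reaction energy for the 1,3-dipolar cycloaddition of a nitrile ylide to an alkene would be about -70 kcal/mol in place of -61.9 kcal/mol.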